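The bromo member: `C[B:8](C)[C@H:6]1[CH:1]=[CH:9][CH:7]=[C:4]1Br>>C[B:8](C)[C@@H:1]1[CH:6]=[C:4](Br)[CH:7]=[CH:9]1`. The trifluoromethyl member: `C[B:8](C)[C@@H:6]1[CH:1]=[CH:9][CH:7]=[C:4]1C(F)(F)F>>C[B:8](C)[C@H:1]1[CH:6]=[C:4](C(F)(F)F)[CH:7]=[CH:9]1`. Each of the two reactions drawn here, read from left to right, is a [1,5]-sigmatropic shift of a boryl group around a cyclopentadiene ring.

One substituent separates the two structures: C4 bears a bromine atom in the bromo member and a trifluoromethyl group in the trifluoromethyl member, and the connectivity of all remaining atoms is the same. Each reactant is a cyclopentadiene, a five-membered carbon ring with two double bonds and one saturated ring carbon, and that saturated carbon carries a dimethylboryl group, a boron atom with two methyl groups. In both reactants this carbon is C6, the boron atom is B8, and the ring runs from C6 through C1, C9 and C7 to C4 and back to C6. In both members the B8-C1 bond forms and the B8-C6 bond breaks, so boron passes from C6 to its ring neighbour C1. C6-C4 rises to a double bond, C9-C7 rises to a double bond, C1-C9 drops to a single bond, and C7-C4 drops to a single bond. The changed group sits on C4, an atom that forms and breaks no bond to boron. C4 is next to C6, the atom that loses boron. Each product is again a cyclopentadiene, an isomer of its reactant, in which C1 is the saturated ring carbon bearing the dimethylboryl group and the substituent remains on C4, with C6 between it and C1.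

The zero of both barriers is the reactant at its lowest located minimum; which barrier is the lower is said only for gaps over 1.0 kcal/mol; the geometries come from B3LYP-D3(BJ)/def2-SVP for both kinds of energy, the harmonic frequencies from the same level; the numbers compared are barriers at B3LYP-D3(BJ)/def2-SVP in the gas phase; the free energies are for 298.15 K, each molecule taken as an ideal gas at 1 atm. In electronic energy one finds a barrier of 4.7 kcal/mol for the bromo member and of 6.6 kcal/mol for the trifluoromethyl member; the bromo member's is the lower by 1.9 kcal/mol. The barriers in free energy are 5.5 kcal/mol for the bromo member and 7.4 kcal/mol for the trifluoromethyl member; the bromo member's is the lower by 1.9 kcal/mol. The bromo member's barrier moves by +0.8 kcal/mol from electronic energy to free energy, the trifluoromethyl member's by +0.8 kcal/mol; the gap, the trifluoromethyl member's barrier less the bromo member's, stays at +1.9 kcal/mol: unchanged to the tenth. Over 71 counted pairs, made of 53 reactions of this class, barriers move by 0.6 kcal/mol in the median, gaps by 0.3 kcal/mol, each taken without its sign; in eight of ten pairs the gap moves by 0.7 kcal/mol at most; 45 of the pairs have a gap that is called in electronic energy: in free energy the order is kept in 36 of these, turned round in none and too close to call in 9; this pair is among those counted. Where a further pair of the class comes in, what the gap is in electronic energy serves as the estimate in free energy, and eight of ten stay within 0.7 kcal/mol of that; the barriers themselves move at least twice as far: 0.6 kcal/mol in the median against 0.3 kcal/mol; how true the harmonic treatment is lies outside these numbers. Worked on this pair: a move of 0.0 kcal/mol, within the allowance of 0.7 kcal/mol; the bromo member has the lower barrier in electronic energy and in free energy alike: the order holds.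

How often such an estimate holds was counted on some computed cases of the class; for further cases it may hold less often.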